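What has to be made and what has to be broken in `[C-:4]#[O+:9].C[O:2][C:6](=O)C=O>>C[O:2][C:4](=[O:9])[C:6](=O)C=O`? C6-C4 forms, C4-O2 forms and C6-O2 breaks. The methoxy group therefore moves from C6 to C4, and in the product C4, the carbon of carbon monoxide, stands between C6 and O2. C4-O9 is drawn as a triple bond on the left and as a double bond on the right.

A careful reader asks next where the structures behind any barrier come from. The saddle point and the minima on both sides were optimised at B3LYP-D3(BJ)/def2-SVP, in the gas phase. At that saddle point three of the four labelled atoms form a ring, and a bond that changes lies outside it. M06-2X/def2-TZVP and ωB97M-V/def2-TZVP enter as single points on those optimised structures: each adds an energy and no structure of its own.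

Two things then have to be known. How high is this saddle point above the separated molecules at each level? And how far apart do the levels put it?

Unless something else is named, an energy here is an electronic energy at B3LYP-D3(BJ)/def2-SVP in the gas phase, and a barrier is counted from the separated molecules.

For the level of the optimisation itself, the calculation gives a barrier in electronic energy above the separated molecules at B3LYP-D3(BJ)/def2-SVP in the gas phase that comes to 45.6 kcal/mol. One single point on those structures brings a barrier in electronic energy above the separated molecules at M06-2X/def2-TZVP//B3LYP-D3(BJ)/def2-SVP in the gas phase that comes to 55.2 kcal/mol. The other single point yields a barrier in electronic energy above the separated molecules at ωB97M-V/def2-TZVP//B3LYP-D3(BJ)/def2-SVP in the gas phase that comes to 53.4 kcal/mol.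

Now the differences, taken in the same order, each counted against the level of the optimisation. Going from B3LYP-D3(BJ)/def2-SVP to M06-2X/def2-TZVP//B3LYP-D3(BJ)/def2-SVP, in electronic energy in the gas phase, raises the barrier, counted from the separated molecules, by 9.6 kcal/mol. For the remaining single point, going from B3LYP-D3(BJ)/def2-SVP to ωB97M-V/def2-TZVP//B3LYP-D3(BJ)/def2-SVP, in electronic energy in the gas phase, raises the barrier, counted from the separated molecules, by 7.8 kcal/mol.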